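`FC(F)(F)[C:8]#[N+:7][O-:6].C1CC1[C:9]#[CH:2]>>FC(F)(F)[c:8]1[n:7][o:6][c:9](C2CC2)[cH:2]1`

`FC(F)(F)[C:8]#[N+:7][O-:6].COC[C:9]#[CH:2]>>COC[c:9]1[o:6][n:7][c:8](C(F)(F)F)[cH:2]1`

The two reactions drawn here belong to one class: read from left to right, each is a 1,3-dipolar cycloaddition of a nitrile oxide to an alkyne.

What stays the same in both reactions is the nitrile oxide: C8 carries a trifluoromethyl group and is triply bonded to N7, and N7 is bonded to O6, with a positive charge drawn on N7 and a negative charge on O6. The alkyne in both has a terminal triple bond, C2-C9, with a hydrogen on C2. Two bonds form, C8-C2 and O6-C9, and they close a five-membered ring of O6, N7, C8, C2 and C9. No atom leaves: everything in the two starting molecules ends up in the product. The triple bonds C8-N7 and C2-C9 both end up as bonds inside the new ring. The one change is the group on C9, a reacting atom that gains a bond. In the cyclopropyl member, that group is a three-membered carbon ring, attached to C9 through one of its ring carbons. In the methoxymethyl member, a methylene carbon sits on C9 and carries an oxygen, which in turn carries a methyl group. The products are isoxazoles, with the trifluoromethyl group on C8 and a hydrogen on C2.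

The numbers compared are electronic energies in the gas phase; a gap is called only where it is larger than 1.0 kcal/mol; a barrier means, for both members, the height above the separated molecules; the geometries come from B3LYP-D3(BJ)/def2-SVP for both levels.

For the cyclopropyl member the barrier at M06-2X/def2-TZVP is 14.3 kcal/mol, for the methoxymethyl member it is 13.3 kcal/mol; at 1.0 kcal/mol apart the two are too close to call.

At ωB97M-V/def2-TZVP, the cyclopropyl member has a barrier of 12.3 kcal/mol and the methoxymethyl member one of 11.1 kcal/mol; the gap is 1.2 kcal/mol, and the lower barrier is the methoxymethyl member's.

The barriers move by -2.0 kcal/mol for the cyclopropyl member and by -2.2 kcal/mol for the methoxymethyl member between M06-2X/def2-TZVP and ωB97M-V/def2-TZVP: the gap (the methoxymethyl member's barrier less the cyclopropyl member's) goes from -1.0 kcal/mol to -1.2 kcal/mol and so moves by 0.2 kcal/mol.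

With 343 pairs of 235 reactions of this class counted, the same change of level moves a barrier by 3.1 kcal/mol in the median and a pair's gap by 0.2 kcal/mol, sizes without sign; eight of ten gaps move by 0.5 kcal/mol or less; of the 170 pairs whose gap is called at M06-2X/def2-TZVP, the order at ωB97M-V/def2-TZVP is the same in 153, the reverse in none and too close to call in 17; this pair is one of those counted.

With a further pair of the class in view, the gap at ωB97M-V/def2-TZVP is estimated as the gap at M06-2X/def2-TZVP, plus or minus 0.5 kcal/mol in eight cases of ten; a barrier by itself moves by 3.1 kcal/mol in the median, at least twice as far as a gap (0.2 kcal/mol); what is counted is what the change of level does to a pair's gap, not the error of either level.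

The gap of this pair moves by 0.2 kcal/mol, which lies within the 0.5 kcal/mol that covers eight cases of ten; the order of the two is too close to call at M06-2X/def2-TZVP and called at ωB97M-V/def2-TZVP, with the methoxymethyl member the lower.

How often such an estimate holds was counted on some computed cases of the class; for further cases it may hold less often.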